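A: The first thought goes to this drawing: `[C@H:6]([C@@:1](C(F)(F)F)(CO)[O:4][C:3](C)=[O:7])(Nc1c2ccc(=O)[nH]c2cc(c1)F)c1ccc(OC)c(c1Cl)F>>Fc1cc2c(c(c1)N/[C:6](=[C:1](\CO)C(F)(F)F)c1c(Cl)c(c(OC)cc1)F)ccc(=O)[nH]2.[O:4]=[C:3](C)[OH:7]`. The reaction is a loss of acetic acid from an acetate.

B: What came to mind at that glance?

A: The forecaster pictured the carbonyl oxygen O7 reaching back in a cyclic transition state for H6 on C6.

B: What did it make of the groups on C1?

A: The forecaster reasoned that a tertiary C1 should help. It expected the trifluoromethyl group on C1 to destabilise cationic character there and largely cancel that help. The forecaster judged the hydroxymethyl group to be mildly withdrawing as well.

B: And on the side of C6?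

A: The forecaster argued that an aryl ring and an amino nitrogen on C6 should make H6 somewhat easier to remove. The developing double bond should conjugate with both. The forecaster thought the chlorine and fluorine on the ring would slightly favour proton removal.

B: Where did that leave the barrier?

A: The forecaster concluded that the barrier should get little help from C1. It expected the conjugated product to offset part of the barrier.

B: And the geometry?

A: The forecaster reasoned that the withdrawing groups should shift the transition state toward a balanced structure led by proton transfer. It expected C1-O4 to be stretched and H6 to be well along in its transfer to O7.

B: How high is the climb in the calculation?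

A: The origin of coordinates and energies is OrbMol v2, which is a neural network potential. The potential aims to copy ωB97M-V with def2-TZVPD. Every electronic energy carries a correction from a small network trained on related steps at the potential's target DFT level. The measure is gas-phase electronic energy, from the path's first minimum. The calculation finds an activation barrier of 60.9 kcal/mol. The blind guess of 47.0 kcal/mol for the barrier turned out 13.9 kcal/mol too low. The path was followed from a single starting conformer.

B: And the reactant against the products?

A: For the overall step there is a -2.5 kcal/mol reaction energy from one end of the path to the other, with the products together as one complex.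

B: What happens to the bond that gives up H6?

A: Bond orders are Wiberg values, by GFN2-xTB. The reactant has C6-H6 of length 1.10 Å in the path's first minimum, and the saddle point has C6-H6 of length 1.30 Å in the transition state. The optimised transition state carries a bond order of 0.44 for C6-H6.

B: What about the acetate group and the new double bond?

A: In the product C6 and C1 share a double bond. The transition state has a bond order of 1.29 for C6-C1 at the saddle point, with a bond order of 1.45 for C3-O7 and a bond order of 1.42 for O4-C3.

B: Now the bond that receives H6.

A: The transition state shows a bond order of 0.34 for O7-H6. The acetic acid has O7-H6 measuring 0.97 Å at the path's end, and the saddle point has O7-H6 at 1.36 Å at the saddle point. The guess of 1.25 Å for O7-H6 lay 0.11 Å too short.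

B: Which leaves the carbon-oxygen bond that breaks.

A: Here the transition state shows a bond order of 0.32 for C1-O4. By bond order C1-O4 is further broken than C6-H6, so the guess that proton transfer would lead did not hold. The reactant has C1-O4 of length 1.44 Å in the path's first minimum, and the saddle point has C1-O4 of length 2.00 Å at the saddle point. The guess of 2.12 Å for C1-O4 turned out 0.12 Å too long. Zero-point energy is left out of the electronic energies, and a hydrogen moves in this step. A hydrogen bond that is not drawn joins a hydroxyl hydrogen to O4 in the transition structure and at the end. Not drawn is a hydrogen bond at the start, from a hydroxyl hydrogen to O7.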